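`C[C@:3]1([C@H:7](C)[O:1]N)C[O:6]1`

What does it take to make C3-O1 and C7-O6 and to break C3-O6 and C7-O1 in `C[C@:3]1([C@H:7](C)[O:1]N)C[O:6]1>>C[C@:3]1([O:1]N)C[O:6][C@@H:7]1C`?

In this step, as in every member of its class, two carbon-oxygen bonds form and two carbon-oxygen bonds break; the members are steps that start from one molecule, all from two public data sets and recomputed here. In the steps of one class the same bonds change and the same ones share an atom; the members have at most 9 non-hydrogen atoms.

Let us begin with the reactant, a single molecule built on a three-membered ring: an epoxide made of C3, O6 and one methylene carbon. C3 is a quaternary stereocentre in that ring, and it carries a methyl group and a side chain. The side chain is attached through C7, a stereocentre with one hydrogen and one methyl group. C7 also holds O1, and O1 is bonded to an amino group; O1 and its nitrogen make up an aminooxy group.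

C3-O6 breaks, which opens the epoxide at its substituted carbon. C7-O1 breaks, which parts the aminooxy group from C7. C3-O1 forms, and C7-O6 forms. At the saddle point the reacting atoms C3, O1, C7 and O6 form a ring of four atoms.

The product is new in its four-membered ring, an oxetane made of C3, the methylene carbon, O6 and C7. In it C3 bears the methyl group and the aminooxy group, and C7 bears O6, its hydrogen and its methyl group.

B3LYP-D3(BJ)/def2-SVP for energies, geometries and harmonic frequencies alike, an ideal gas at 298.15 K and 1 atm; in this class one molecule passes through the saddle point, and barriers count from the minimum at the reactant end of the path. To reach a free energy of activation the electronic barrier is corrected for zero-point energy, for thermal enthalpy and, through minus the temperature times its change, for entropy. This step has an electronic barrier of 70.6 kcal/mol; in free energy it stands at 67.8 kcal/mol: a correction of -2.8 kcal/mol. By itself the entropy term is -0.2 kcal/mol: on one molecule's way to the saddle point, translation and nearly all rotation stay as they were. Among 127 steps of this class the correction runs from -4.9 kcal/mol to -2.6 kcal/mol in four cases of five, with -3.5 kcal/mol as its median; the step told here lies inside that range. An estimate for a further step of the class: its electronic barrier with 3.5 kcal/mol taken off, give or take 1.4 kcal/mol; at least four counted steps in five bear that out. Applied here the rule yields 67.1 kcal/mol, the calculation 67.8 kcal/mol; that leaves 0.7 kcal/mol, which is inside the margin.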